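`O=[S@:8]1[O:1][CH2:5][CH:2]=[CH:7][C@H:6]1c1ccc(Cl)cc1`

The ring in which the bonds change has six atoms, S8, O1, C5, C2, C7 and C6, closed by the bond from C6 back to S8, and the step as drawn is `O=[S@:8]1[O:1][CH2:5][CH:2]=[CH:7][C@H:6]1c1ccc(Cl)cc1>>O=[S:8]=[O:1].Clc1ccc(/[CH:6]=[CH:7]/[CH:2]=[CH2:5])cc1`. As drawn, from left to right, this step is a retro-hetero-Diels-Alder loss of sulfur dioxide from a sultine to a diene. In the reactant, S8 carries a doubly bonded oxygen outside the ring and is joined to O1 and C6. S8 and C6 are both stereocentres as drawn. C6 bears one hydrogen and a benzene ring with chlorine para to C6. C5 is a methylene group between O1 and C2, and C2 and C7 are linked by the ring's one carbon-carbon double bond. Two bonds break, C6-S8 and C5-O1, and the ring opens into two molecules. C7-C2 drops to a single bond. C6-C7 and C2-C5 each rise to a double bond, and O1-S8 rises to a double bond as well. New in the products is an open four-carbon chain, with the chlorophenyl group on C6 trans across C6-C7 and C5 as a terminal methylene. S8 now bears two doubly bonded oxygens and no carbon, as sulfur dioxide. The two barriers are taken from the reactant at its lowest located minimum; one level serves throughout, B3LYP-D3(BJ)/def2-SVP in the gas phase, for geometries and harmonic frequencies too; in this class one molecule passes through the saddle point. A barrier with zero-point energy is the electronic barrier plus the change in the energy that vibrations retain at absolute zero. This step has an electronic barrier of 18.4 kcal/mol; with zero-point energy it stands at 16.6 kcal/mol: a correction of -1.8 kcal/mol. 324 steps of the class are counted: their median correction is -1.7 kcal/mol, and four of five run from -1.9 kcal/mol to -1.5 kcal/mol; this step's correction lies inside that range. With 1.7 kcal/mol taken off, the electronic barrier met the barrier with zero-point energy within 0.2 kcal/mol in at least four of five counted steps; the same serves for a further step of the class. Checked on this step itself: 16.7 kcal/mol from the rule, 16.6 kcal/mol from the calculation, a distance of 0.1 kcal/mol, inside the margin.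

How often such an estimate holds was counted on some computed cases of the class; for further cases it may hold less often.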